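`CC(=O)c1ccc([C@@H:6]2[CH:4]=[CH:8][CH2:7][S:1]2(=O)=O)cc1`

Which bonds have to be made and broken among S1, C6, C4, C8 and C7 in `CC(=O)c1ccc([C@@H:6]2[CH:4]=[CH:8][CH2:7][S:1]2(=O)=O)cc1>>CC(=O)c1ccc(/[CH:6]=[CH:4]/[CH:8]=[CH2:7])cc1.O=[S:1]=O`?

The step drawn here, read from left to right, is a cheletropic loss of sulfur dioxide from a 3-sulfolene to a diene.

How are these atoms joined in the reactant? They make up one five-membered ring, in the order S1, C6, C4, C8, C7, and the ring returns to S1. Sulfur is bound to carbon on two sides, to C6 and to C7. It also carries two oxygens, each by a double bond, and it bears no hydrogen.

What sits on the two carbons bound to sulfur? C6 is a stereocentre: it bears S1, C4, one hydrogen and a benzene ring. That benzene ring has an acetyl group para to C6, and none of its own bonds changes in this step. C7 is a methylene carbon: it bears S1, C8 and two hydrogens.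

What lies between those two carbons? C4 and C8 each bear one hydrogen, and they share the one carbon-carbon double bond of the five-membered ring. C6-C4 and C8-C7 are single bonds as drawn.

Which bonds are lost? C6-S1 and C7-S1 break in the same step, and the five-membered ring opens. S1 keeps both oxygens and stands apart as `O=S=O`.

What do the carbons become? C6-C4 rises to a double bond, C8-C7 rises to a double bond, and C4-C8 drops to a single bond. The result is the open chain `[CH2:7]=[CH:8]/[CH:4]=[CH:6]/c1ccc(C(C)=O)cc1`, a diene with the benzene ring and one hydrogen on C6 and a methylene end at C7. It is drawn trans across C6-C4, and C6 has ceased to be a stereocentre.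

Both barriers count from the reactant at its lowest located minimum, at B3LYP-D3(BJ)/def2-SVP in the gas phase, with geometries and harmonic frequencies of that level; in this class one molecule passes through the saddle point. Zero-point energy is what a molecule's vibrations keep at absolute zero; a barrier takes in its change from starting point to saddle point. 15.7 kcal/mol in electronic energy, 13.9 kcal/mol with zero-point energy: a correction of -1.8 kcal/mol. Over 488 counted reactions of the class: a median of -2.0 kcal/mol, -2.2 kcal/mol to -1.7 kcal/mol for four in five. For a further reaction of the class: its electronic barrier less 2.0 kcal/mol, margin 0.3 kcal/mol: enough in at least four of five counted reactions. What the median correction gives here, 13.7 kcal/mol, misses the computed 13.9 kcal/mol by 0.2 kcal/mol: inside the margin. This step's electronic barrier is better taken from ωB97M-V/def2-TZVP, which on the same geometries gives 29.4 kcal/mol.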